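Exam question: trace the addition of the diazo ester to the terminal alkyne along its path, and state where the transition state lies and how high the barrier stands.

The reaction as drawn is `C=C[C:7](C(=O)OC)=[N+:6]=[N-:3].c1coc(C[C:4]#[CH:1])n1>>C=C[C@:7]1(C(=O)OC)[N:6]=[N:3][C:4](Cc2ncco2)=[CH:1]1`. The step drawn here, read from left to right, is a 1,3-dipolar cycloaddition of a diazo compound to an alkyne.

Begin at the reactant end, with the bonds of the two drawn molecules. In the diazo compound, C7 carries the ester group and a vinyl group and is doubly bonded to N6. N6 is doubly bonded to the terminal nitrogen N3, with the positive formal charge on N6 and the negative one on N3. In the alkyne, C1 is the terminal carbon and bears a hydrogen. It is triply bonded to C4, and C4 carries the methylene group that links it to the oxazole ring.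

Comparing the two sides of the drawing gives the bond changes. Two bonds form, C7-C1 and N3-C4, and these close a ring of five atoms: C7, N6, N3, C4 and C1. C7-N6 drops to a single bond, and C1-C4 drops to a double bond. The vinyl group and the ester group both stay on C7, the methylene group stays on C4, and C1 keeps its hydrogen, so all of these end up as substituents on the new ring.

Now to the path. What follows is electronic energy at B3LYP-D3(BJ)/def2-SVP in the gas phase, with each barrier counted from the complex of the two partners, wherever nothing else is named. The bond orders are of Wiberg's kind, in the IAO basis.

The atoms to watch are the pairs C7 with C1 and N3 with C4. 4% into the stretch of the path in which the bonds change, the electronic energy at B3LYP-D3(BJ)/def2-SVP in the gas phase stands at 16.0 kcal/mol above the complex of the two partners; C7-C1 is 2.56 Å long (bond order 0.06), N3-C4 is 2.52 Å long (0.06).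

Where does the transition state lie? The transition state lies at 36% of the stretch of the path in which the bonds change.

How high does it stand? The climb comes out as a 24.0 kcal/mol barrier above the complex of the two partners, in electronic energy at B3LYP-D3(BJ)/def2-SVP in the gas phase, beside a 25.0 kcal/mol barrier above the complex of the two partners, in electronic energy at ωB97M-V/def2-TZVP//B3LYP-D3(BJ)/def2-SVP in the gas phase.

How far have the changing bonds come at the transition state? Judged by how far the bond changes have come at the transition state, 29% on average (under 40% early, over 60% late), the transition state is early; the per cent of the stretch says where it lies on the way, which is another measure.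

The path has a single stage. At the transition state the reacting atoms form a ring of five atoms. The arrangement there is s-trans: the carbonyl oxygen of the ester on C7 lies on the side of its bond to C7 away from the double bond C7-N6.

The same two pairs, C7 with C1 and N3 with C4, are the ones to read again. 77% into the stretch of the path in which the bonds change, the electronic energy at B3LYP-D3(BJ)/def2-SVP in the gas phase stands at 1.4 kcal/mol below the complex of the two partners; C7-C1 is 1.77 Å long (bond order 0.82), N3-C4 is 1.77 Å long (0.80).

The path goes on beyond the point at 77% of that stretch: the energy there is still 30.2 kcal/mol above the minimum at the product end of the path. The step as a whole has a -31.6 kcal/mol reaction energy between the minima at the two ends of the path, in electronic energy at B3LYP-D3(BJ)/def2-SVP in the gas phase.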